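`[N-:4]=[N+:9]=[O:3].CC(=O)[C:5]1=[CH:1]CCCC1`

Which ring of atoms do the bonds change in when nitrous oxide meets this ketone, and what does the step come to?

That ring is made of five atoms, O3, N9, N4, C5 and C1, and it belongs to this step: `[N-:4]=[N+:9]=[O:3].CC(=O)[C:5]1=[CH:1]CCCC1>>CC(=O)[C@:5]12CCCC[C@H:1]1[O:3][N:9]=[N:4]2`.

As drawn, from left to right, this step is a 1,3-dipolar cycloaddition of nitrous oxide to an alkene.

Start with the two separate molecules on the left side. The first, `[N-:4]=[N+:9]=[O:3]`, is nitrous oxide, an open chain of three atoms: N4 at one end carries the negative formal charge, N9 in the middle carries the positive one, and O3 stands at the other end. The second, `CC(=O)[C:5]1=[CH:1]CCCC1`, is a six-membered carbon ring with one double bond, C1-C5, and an acetyl group on C5, while C1 carries a single hydrogen.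

On the right side stands one molecule, `CC(=O)[C@:5]12CCCC[C@H:1]1[O:3][N:9]=[N:4]2`, with no formal charges left. The new bond O3-C1 forms at the hydrogen-bearing carbon, and the new bond N4-C5 forms at the acetyl-bearing carbon. These two bonds join the ends of the chain to the alkene carbons, and the new five-membered ring shares C1-C5 with the six-membered carbon ring. C1-C5 drops to a single bond, and O3-N9 drops to a single bond as well. C1 and C5 are both stereocentres as drawn.

Everything here is at B3LYP-D3(BJ)/def2-SVP in the gas phase, the geometries and harmonic frequencies too; the two reaction energies told here are taken between the separate, relaxed molecules of the two sides, as the product side's energy less the reactant side's; throughout this class two molecules become one; each species counts as an ideal gas at 1 atm, 298.15 K.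

This step's reaction energy is -3.9 kcal/mol in electronic energy and 10.0 kcal/mol in free energy: a correction of +13.9 kcal/mol.

Two molecules end as one, so free motion has turned into vibration: the entropy term alone comes to +12.1 kcal/mol; the rest of the correction, +1.8 kcal/mol, is zero-point energy and thermal enthalpy.

Leaving the class aside and counting all 22,021 computed steps in which two molecules become one, none larger than 28 non-hydrogen atoms, the corrections have their median at +18.1 kcal/mol; +16.1 kcal/mol to +19.7 kcal/mol holds four in five; so a step of no known class is estimated by its electronic reaction energy plus 18.1 kcal/mol, with 2.0 kcal/mol as the margin. The margin is too narrow for some kinds of joining, though, whose correction is only about 15 kcal/mol.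

+14.3 kcal/mol is the median correction of 152 counted steps of this one class; four in five of them lie from +13.6 kcal/mol to +15.3 kcal/mol; this step's own correction lies inside that range.

Knowing the class sharpens the estimate: add 14.3 kcal/mol to the electronic reaction energy of a further step to reach the one in free energy, margin 1.0 kcal/mol, as far as that range reaches from the median; such a margin covers the correction alone and says nothing of how accurate either reaction energy is.

On this step, by the count of molecules alone, -3.9 kcal/mol plus 18.1 kcal/mol gives 14.2 kcal/mol, 4.2 kcal/mol from the computed 10.0 kcal/mol: outside the count's margin of 2.0 kcal/mol.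

With the class known, -3.9 kcal/mol plus 14.3 kcal/mol comes to 10.4 kcal/mol, which leaves 0.4 kcal/mol to the computed 10.0 kcal/mol, inside the class's margin of 1.0 kcal/mol; here the class's rule comes nearer.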